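On seeing the structures, a forecaster would ask which atoms have to change partners. The reaction as drawn is `C[C:6](O)([CH:1]=O)[C:8](C)(C)[OH:4]>>C[C:6](O)=[C:8](C)C.O=[CH:1][OH:4]`. The reactant `C[C:8](C)([OH:4])[C:6](C)(O)[CH:1]=O` is a chain of two fully substituted carbons joined by the C6-C8 bond. C6 bears a methyl group, a hydroxyl group and the formyl carbon C1, while C8 bears two methyl groups and the hydroxyl oxygen O4. The products are `C[C:8](C)=[C:6](C)O` and `O=[CH:1][OH:4]`, so the formyl carbon leaves the chain and takes O4 with it. Reading the two sides against each other, C1-O4 forms, C6-C1 breaks and C8-O4 breaks, all in the same step. C6-C8 rises to a double bond. The hydroxyl group on C6 and the three methyl groups stay in place, and the carbonyl oxygen stays on C1. The transition state holds a ring of four reacting atoms: O4, C1, C6 and C8.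

The forecaster pictured O4 swinging onto the carbonyl carbon as the two sigma bonds ruptured. It reasoned that the four-membered array would keep the forming and breaking orbitals from lining up well. The forecaster argued that a four-centre reorganisation of this kind should be intrinsically costly. It expected some help from the strong new carbon-oxygen bond and from a good acceptor at the carbonyl carbon. The forecaster also expected help from the substituted double bond left behind, with a hydroxyl group donating into it. The forecaster concluded that the geometry of the array should still outweigh these aids, with no proton shuttle at hand. From this it guessed a figure for the barrier. The forecaster expected C6-C1 to be stretched at the saddle point because the carbonyl fragment should leave easily once oxygen began to bond to it. It expected C1-O4 to be still fairly long at that point, and it guessed a length for each of the two bonds. The forecaster concluded that the transition state should be central.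

The level is M06-2X/def2-TZVP//B3LYP-D3(BJ)/def2-SVP in the gas phase and the energies are given in electronic energy, unless something else is named; a barrier is counted from the minimum at the reactant end of the path. Three functionals can be set side by side for this step: the barrier in electronic energy above the minimum at the reactant end of the path in the gas phase, always with the saddle point and the minima on both sides as optimised at B3LYP-D3(BJ)/def2-SVP, comes to 47.2 kcal/mol at B3LYP-D3(BJ)/def2-SVP, 51.7 kcal/mol at ωB97M-V/def2-TZVP and 54.7 kcal/mol at M06-2X/def2-TZVP. The blind forecast of 52.0 kcal/mol for the barrier in electronic energy above the minimum at the reactant end of the path at M06-2X/def2-TZVP//B3LYP-D3(BJ)/def2-SVP in the gas phase was 2.7 kcal/mol too low. For the step as a whole, the calculation gives a reaction energy of -6.4 kcal/mol in electronic energy between the minima at the two ends of the path at M06-2X/def2-TZVP//B3LYP-D3(BJ)/def2-SVP in the gas phase.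

The geometry comes next. The optimised structures begin with C6-C1 measuring 1.53 Å at the reactant end of the path and C8-O4 measuring 1.43 Å. For the breaking carbon-carbon bond, the saddle geometry has C6-C1 measuring 1.69 Å at the transition state. The forecast of 2.10 Å for C6-C1 was 0.41 Å too long. On the forming side, the optimised structure has C1-O4 measuring 1.57 Å. The forecast of 1.85 Å for C1-O4 was 0.28 Å too long. The same bond ends with C1-O4 measuring 1.32 Å at the product end of the path. The other breaking bond reaches C8-O4 measuring 2.05 Å at the transition state.

Bond orders and charges give a second view of the same four atoms, and charges are IAO charges and bond orders are Wiberg bond orders in the IAO basis, at B3LYP-D3(BJ)/def2-SVP. The path takes C1 from 0.27 e on C1 at the reactant end of the path to 0.31 e on C1 at the transition state. Its neighbour in the ring goes from 0.19 e on C6 at the reactant end of the path to 0.16 e on C6 at the transition state. The oxygen-bearing carbon goes from 0.23 e on C8 at the reactant end of the path to 0.27 e on C8 at the transition state. The oxygen itself goes from -0.55 e on O4 at the reactant end of the path to -0.56 e on O4 at the transition state. The two carbon-oxygen contacts in the ring stand at a C1-O4 bond order of 0.69 and a C8-O4 bond order of 0.28. The two carbon-carbon bonds stand at a C6-C1 bond order of 0.69 and a C6-C8 bond order of 1.10.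

How far has each bond come? C1-O4 has made 56% of its change in bond order, C6-C1 has made 26% of its change in bond order, and C8-O4 has made 71% of its change in bond order. Set against the breaking carbon-carbon bond, C1-O4 is further along than C6-C1 at the transition state, and C8-O4 is further along than C6-C1 at the transition state. As for the sequence, along the path C6-C1 lags behind C1-O4, and along the path C8-O4 changes before C6-C1. The two bonds at O4 are linked: along the path C8-O4 and C1-O4 change together. Along the path the bonds change in one stage. The three forming and breaking bonds have made 51% of their change in bond order on average at the transition state. The blind forecast that the transition state would be central holds: the saddle point is central.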